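Groups at the reacting atoms, straight off the drawing: `COC(=O)C[CH-:1][N+:7](C)(C)[CH2:5][CH3:6]>>[CH2:6]=[CH2:5].COC(=O)C[CH2:1][N:7](C)C`. As drawn, from left to right, this step is an alpha',beta elimination of a free ammonium ylide over five centres, the ylide carbon taking the beta hydrogen, giving an alkene and a tertiary amine. The reactant `[CH3:6][CH2:5][N+:7](C)(C)[CH-:1]CC(=O)OC` carries two formal charges on neighbouring atoms, minus on C1 and plus on N7. N7 holds four carbons: C1, C5 and two methyl groups. C1 has one hydrogen and, besides N7, a methylene that carries the methyl ester group. C5 is the methylene of the ethyl group on N7, and C6 is its methyl end, which holds H6 beside two further hydrogens. One product, `[CH2:6]=[CH2:5]`, is ethene, made of C5 and C6 with their remaining hydrogens. The other, `COC(=O)C[CH2:1][N:7](C)C`, is the methyl ester with N7 as its amine nitrogen, now neutral with three carbons on it. Neither product has a formal charge. Two bonds break, H6-C6 and C5-N7, and one forms, H6-C1. H6 passes from C6 to C1, which becomes a methylene in the amine. C6-C5 rises to a double bond. Nothing was optimised in a solvent model: the gas-phase geometries are kept, and the energy in such a model is computed on them as they are; barriers are told in electronic energy, at B3LYP-D3(BJ)/def2-SVP; every barrier is taken from the reactant at its lowest located minimum. In the gas phase this step's barrier is 9.2 kcal/mol; in a conductor-like polarizable continuum model of acetonitrile it is 13.1 kcal/mol: the change of medium shifts the barrier by +3.9 kcal/mol. Among the steps counted for the class, 35 in all, the shift of the barrier has +6.3 kcal/mol as its median and +4.5 kcal/mol to +7.9 kcal/mol as the span of eight in ten; this step, itself counted, lies below that span. Should a further step of the class come up, the estimate of the barrier in the conductor-like model of acetonitrile is the value in the gas phase plus 6.3 kcal/mol; the margin that goes with the estimate is 1.8 kcal/mol, the farthest that the span runs from its median; no error of a continuum model is in that margin, only the spread of the shift. Taking this step as the case, 9.2 kcal/mol plus 6.3 kcal/mol is 15.5 kcal/mol, and the calculation in the conductor-like model of acetonitrile has 13.1 kcal/mol, so that 2.4 kcal/mol lies between the two, outside the margin; had nothing been added, 3.9 kcal/mol would lie between the two.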